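Which bonds have to be made and which have to be broken in `[Cl:1][C:3][Cl:6].CC(C)OC[C:2]#[CH:7]>>CC(C)OC[C:2]1=[CH:7][C@:3]1([Cl:1])[Cl:6]`?

As drawn, from left to right, this step is an addition of a singlet carbene to an alkyne (a cyclopropene forms).

The bonds to make are C3-C7 and C3-C2, and both start from the same atom. That atom, C3, is the carbon of `[Cl:1][C:3][Cl:6]`, dichlorocarbene, a neutral carbon bearing two chlorine atoms. The other reactant, `[CH:7]#[C:2]COC(C)C`, is an ether with a terminal alkyne: C7 is the end carbon and bears a hydrogen, while C2 bears a methylene group, and that methylene leads through an oxygen to an isopropyl group. Nothing has to be broken outright, in the sense that no atom leaves either reactant. What is lost is one of the three bonds between C2 and C7: the two atoms are joined by a triple bond on the left of the arrow and by a double bond on the right. The right-hand side holds a single molecule, `CC(C)OC[C:2]1=[CH:7][C:3]1([Cl:1])[Cl:6]`, a cyclopropene, whose ring has three atoms. C3 has four bonds on that side where it had two on the left, and it is the one saturated carbon of the ring.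

Everything here is at B3LYP-D3(BJ)/def2-SVP in the gas phase, the geometries and harmonic frequencies too; a reaction energy here is the product side's energy less the reactant side's, taken between the separate, relaxed molecules of the two sides; the class is one in which two molecules become one. This step's reaction energy is -74.1 kcal/mol in electronic energy and -70.3 kcal/mol with zero-point energy: a correction of +3.8 kcal/mol. Zero-point energy is what vibrations hold even at absolute zero; two molecules end as one, so free motion has turned into further vibrations, and the product side holds more zero-point energy. Leaving the class aside and counting all 22,029 computed steps in which two molecules become one, none larger than 28 non-hydrogen atoms, around a median of +4.5 kcal/mol, four in five of the corrections lie from +3.4 kcal/mol to +5.6 kcal/mol; a step of an unknown class can go by this: add 4.5 kcal/mol to its electronic reaction energy, give or take 1.1 kcal/mol. That count is mostly of cycloadditions, though, and a whole class of any kind can lie outside its margin. The 239 steps counted for this class have their median correction at +3.7 kcal/mol, and four in five of the corrections lie between +3.4 kcal/mol and +3.9 kcal/mol; this step's own correction lies inside that range. The reaction energy with zero-point energy of a further step of this class is estimated by its electronic reaction energy plus 3.7 kcal/mol, the margin being 0.3 kcal/mol (how far that range reaches from its median); such a margin covers the correction alone and says nothing of how accurate either reaction energy is. On this step the coarser rule gives -69.6 kcal/mol against -70.3 kcal/mol computed: 0.7 kcal/mol apart, inside the coarser rule's margin of 1.1 kcal/mol. The class's rule on this step: -74.1 kcal/mol plus 3.7 kcal/mol gives -70.4 kcal/mol, 0.1 kcal/mol from the computed -70.3 kcal/mol, inside the class's margin of 0.3 kcal/mol; here the class's rule comes nearer. This step's electronic reaction energy is better taken from ωB97M-V/def2-TZVP, which on the same geometries gives -67.7 kcal/mol.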